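`C[c:6]1[n:8][n:7][n:4](Cc2ccccc2)[n:5]1`

Which of the bonds C6-N8, N4-N7, C6-N5 and N7-N8 have to be made or broken in `C[c:6]1[n:8][n:7][n:4](Cc2ccccc2)[n:5]1>>C[C:6]#[N+:5][N-:4]Cc1ccccc1.[N:8]#[N:7]`?

As drawn, from left to right, this step is a loss of dinitrogen from a 2,5-disubstituted tetrazole to a nitrile imine.

What is the reactant? The reactant `C[c:6]1[n:8][n:7][n:4](Cc2ccccc2)[n:5]1` is one neutral molecule built on a five-membered ring of one carbon and four nitrogens. Read around the ring, the atoms are C6, N8, N7, N4 and N5, and N5 closes back onto C6.

What sits on that ring? C6 bears a methyl group. N4 bears a benzyl group, which is a methylene carbon joined to a phenyl ring. N5, N7 and N8 bear no substituent. The ring carbon therefore stands between two nitrogens, N5 and N8, and the substituted nitrogen N4 stands between N5 and N7.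

Which ring bonds break? Two bonds break, C6-N8 and N4-N7. These are the two bonds that tie the pair N7 and N8 to the remainder of the ring. Every pair of atoms joined in the products is already joined in the reactant, so no new connection between atoms is drawn anywhere.

What is new in the products? One ring molecule has become two open molecules. In dinitrogen, `[N:8]#[N:7]`, N7-N8 is a triple bond. The other product, `C[C:6]#[N+:5][N-:4]Cc1ccccc1`, is an open chain that reads from the methyl carbon through C6, N5 and N4 to the methylene carbon. In it, C6-N5 is a triple bond, N5 bears a formal positive charge, and N4 bears a formal negative charge along with the benzyl group. The two formal charges cancel, and this chain is neutral as drawn.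

What stays untouched? N4 and N5 remain joined, and the methyl group, the benzyl group and its phenyl ring appear unchanged on both sides.

Both barriers count from the reactant at its lowest located minimum, at B3LYP-D3(BJ)/def2-SVP, with geometries and harmonic frequencies of that level, as an ideal gas at 298.15 K and 1 atm; in this class one molecule passes through the saddle point. From electronic to Gibbs free energy a barrier adds three changes: zero-point energy, thermal enthalpy, and entropy times minus the temperature. 43.2 kcal/mol in electronic energy, 39.7 kcal/mol in free energy: a correction of -3.5 kcal/mol. By itself the entropy term is -0.5 kcal/mol: on one molecule's way to the saddle point, translation and nearly all rotation stay as they were. 197 reactions counted for the class: a median correction of -4.7 kcal/mol, four in five between -5.0 kcal/mol and -4.1 kcal/mol; here it lies over that range. What to try on a further reaction of the class: take off 4.7 kcal/mol, allow a margin of 0.6 kcal/mol; at least four cases in five stayed inside that. What the median correction gives here, 38.5 kcal/mol, misses the computed 39.7 kcal/mol by 1.2 kcal/mol: outside the margin.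

How often such an estimate holds was counted on some computed cases of the class; for further cases it may hold less often.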